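The forecaster saw the structures of this step, the bonds that change, the level and the medium, and it saw no number from the calculation. Nothing of the energies, the lengths or the bond orders at the saddle point was in view. The reaction in front of it was `Fc1ccc(/[CH:3]=[CH:2]\[CH2:4][O:1][C:9]#[N:7])cc1>>Fc1ccc([C@@H:3]([N:7]=[C:9]=[O:1])[CH:2]=[CH2:4])cc1`.

The step drawn here, read from left to right, is a [3,3]-sigmatropic rearrangement of an allylic cyanate or thiocyanate to an isocyanate or isothiocyanate.

The drawing can be read directly. In the reactant O1 is joined to the methylene carbon C4 and to C9, and C9 and N7 make up the cyano group. C4 is bonded to C2, C2 is joined by the double bond to C3, and C3 bears the para-fluorophenyl ring. Across the step N7-C3 forms and O1-C4 breaks, while C4-C2 rises to a double bond and C2-C3 drops to a single bond. C9-O1 rises to a double bond in the same step, and N7-C9 drops from a triple to a double bond. The reacting atoms form a ring of six atoms at the transition state.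

From these structures the forecaster reasoned that the isocyanate would be much more stable than the cyanate. The forecaster concluded that the step should be strongly exothermic, and that the transition state should come early with a geometry still close to the reactant. The para-fluorophenyl ring should spread the positive character developing at C3 as the carbon-oxygen bond loosens. N7 should take on negative character, which the cumulated system should accommodate. The forecaster pictured a dipolar and dissociative transition state looser than a symmetric one. It expected O1-C4 to be well stretched and N7-C3 to be the longer of the two partial bonds. The forecaster reasoned that aryl conjugation and the favourable energy balance should lower the barrier. The forecaster argued that a strong carbon-oxygen single bond would still have to break, and that this should show in the barrier.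

The calculation locates a saddle point with a single imaginary frequency of 250i cm-1. At the oxygen end of the ring, the optimised structures have O1-C4 measuring 1.47 Å at the reactant end of the path and O1-C4 measuring 2.05 Å at the transition state. The forecast of 2.00 Å for O1-C4 came out 0.05 Å too short, which counts as a hit. The nitrogen end of the ring has N7-C3 measuring 1.45 Å at the product end of the path and N7-C3 measuring 2.58 Å at the transition state. The forecast of 2.20 Å for N7-C3 came out 0.38 Å too short.

Lengths alone leave open how far each bond has travelled. For that measure, by bond order is meant the Wiberg bond order in the IAO basis, by charge the IAO charge, at B3LYP-D3(BJ)/def2-SVP. The two bonds in question stand at an O1-C4 bond order of 0.34 at the transition state and an N7-C3 bond order of 0.13. The other bonds of the ring carry a C9-O1 bond order of 1.50 and a C4-C2 bond order of 1.42, and beside them stand an N7-C9 bond order of 2.41 and a C2-C3 bond order of 1.51. O1-C4 has covered 61% of the way to its product bond order. N7-C3 has covered 13% of the way to its product bond order. The two forming and breaking bonds have made 37% of their change in bond order on average. Regarding the position of the saddle point on the path, the blind forecast that the transition state would be early holds: this is an early transition state.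

Within the step, at the transition state, O1-C4 is further along than N7-C3, and along the path O1-C4 changes before N7-C3. The path runs in one stage, with a synchronicity of 0.36 at the transition state. In the motion across the saddle point, O1-C4 makes up 68% of the stretching of the two forming and breaking bonds in the imaginary mode, and N7-C3 makes up 32% of the stretching of the two forming and breaking bonds in the imaginary mode. Along the breaking bond, the calculation shows O1 with a charge of -0.29 e at the reactant end of the path beside O1 with a charge of -0.39 e at the transition state. Its carbon partner shows C4 with a charge of -0.04 e at the reactant end of the path beside C4 with a charge of -0.11 e at the transition state.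

The energies remain. For these, what follows is electronic energy at ωB97M-V/def2-TZVP on geometries from B3LYP-D3(BJ)/def2-SVP in the gas phase, with each barrier counted from the reactant at its lowest located minimum, wherever nothing else is named. The step as a whole has a reaction energy that comes to -25.1 kcal/mol in electronic energy between the reactant and the product, each at its lowest located minimum at ωB97M-V/def2-TZVP//B3LYP-D3(BJ)/def2-SVP in the gas phase. The medium enters next. The barrier, counted from the reactant at its lowest located minimum, falls by 1.1 kcal/mol on the way from the gas phase into the SMD (solvation model based on density) continuum model of toluene, at B3LYP-D3(BJ)/def2-SVP, in electronic energy. The barrier, counted from the reactant at its lowest located minimum, falls by 2.0 kcal/mol on the way from the gas phase into the SMD (solvation model based on density) continuum model of acetonitrile, at B3LYP-D3(BJ)/def2-SVP, in electronic energy. The height of the barrier itself comes at the end of this account. One set of structures, the saddle point and the minima on both sides as optimised at B3LYP-D3(BJ)/def2-SVP, gives a barrier in electronic energy above the reactant at its lowest located minimum in the gas phase of 14.3 kcal/mol at B3LYP-D3(BJ)/def2-SVP, 15.9 kcal/mol at PBE0-D3(BJ)/def2-TZVP, 18.5 kcal/mol at ωB97X-D/6-311+G(d,p), 19.1 kcal/mol at ωB97X-D/def2-TZVP and 19.0 kcal/mol at ωB97M-V/def2-TZVP. The blind forecast of 24.0 kcal/mol for the barrier in electronic energy above the reactant at its lowest located minimum at ωB97M-V/def2-TZVP//B3LYP-D3(BJ)/def2-SVP in the gas phase came out 5.0 kcal/mol too high.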